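`C[C:6](=[CH2:7])[C:4](Cl)=[CH2:3].FC(F)[CH:2]=[O:1]>>C[C:6]1=[C:4](Cl)[CH2:3][C@H:2](C(F)F)[O:1][CH2:7]1`

`CO[C:4]([C:6](C)=[CH2:7])=[CH2:3].FC(F)[CH:2]=[O:1]>>CO[C:4]1=[C:6](C)[CH2:7][O:1][C@@H:2](C(F)F)[CH2:3]1`

Taken from left to right as drawn, each of the two reactions is a hetero-Diels-Alder reaction of a diene with a heterodienophile.

The single change between the two structures is the group on C4: a chlorine atom in the chloro member, and a methoxy group, bonded through its oxygen, in the methoxy member. On the left-hand side of each reaction stand two molecules. One is a diene whose double bonds join C3 to C4 and C6 to C7, with a methyl group on C6. The other is difluoroacetaldehyde, whose carbonyl double bond joins C2 to O1 and whose C2 carries the difluoromethyl group. On the right-hand side stands one molecule with a six-membered ring of O1, C2, C3, C4, C6 and C7. Two new bonds close this ring: C3-C2 and C7-O1. C3-C4, C6-C7 and C2-O1 each drop to a single bond, and no pair of atoms loses its connection. C4-C6 rises to a double bond, the one double bond of the ring. On both sides the changed group sits directly on C4, an atom whose bonds change. On the right-hand side, C4 stands next to C3, which carries the new bond to C2.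

For both members the reaction energy is taken between the separate, relaxed molecules of the two sides, right-hand side less left-hand side; a difference of 1.0 kcal/mol or less is too close to call; above that, the lower reaction energy is the more negative or less positive one; at neither level is a structure relaxed again: reactants and products stand as optimised at B3LYP-D3(BJ)/def2-SVP; only the level changes; the reaction energies stay electronic and in the gas phase.

At B3LYP-D3(BJ)/def2-SVP, -37.2 kcal/mol is computed as the reaction energy of the chloro member, -32.5 kcal/mol as that of the methoxy member; the chloro member's reaction energy is the lower of the two, by 4.7 kcal/mol.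

The chloro member's reaction energy at ωB97M-V/def2-TZVP amounts to -36.1 kcal/mol, the methoxy member's to -31.3 kcal/mol; the two differ by 4.8 kcal/mol, with the chloro member the lower.

On paper, the methoxy member's reaction forwards and the chloro member's backwards add up to an exchange, whose energy is the methoxy member's reaction energy less the chloro member's.

The step from B3LYP-D3(BJ)/def2-SVP to ωB97M-V/def2-TZVP changes the reaction energy of the chloro member by +1.1 kcal/mol and that of the methoxy member by +1.2 kcal/mol; the difference reads +4.7 kcal/mol at B3LYP-D3(BJ)/def2-SVP and +4.8 kcal/mol at ωB97M-V/def2-TZVP and so changes by 0.1 kcal/mol.

Within the class (1,499 counted pairs from 1,358 reactions), the median sizes are 1.3 kcal/mol for the shift of a reaction energy and 0.5 kcal/mol for the change of a difference; in eight pairs out of ten the change stays at 1.3 kcal/mol or less; a lower member can be named at B3LYP-D3(BJ)/def2-SVP in 1,075 pairs: at ωB97M-V/def2-TZVP the same member is lower in 960, the other in 2, and the call is too close in 113; this pair is one of the pairs counted for the class.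

If a further pair from the class is to be judged, the difference at B3LYP-D3(BJ)/def2-SVP serves as the estimate at ωB97M-V/def2-TZVP, to within 1.3 kcal/mol eight times out of ten; in 960 of the 1,075 ranked pairs the lower member stays the same; a difference changes by 0.5 kcal/mol in the median, a reaction energy on its own shifts by 1.3 kcal/mol: at least twice as much; the accuracy of either level is not what these counts test.

In this pair the difference changes by 0.1 kcal/mol, within the rule's 1.3 kcal/mol; the ranking is the same both times: the chloro member lies lower at B3LYP-D3(BJ)/def2-SVP and at ωB97M-V/def2-TZVP.

How often such an estimate holds was counted on some computed cases of the class; for further cases it may hold less often.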